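`C/[N:8]=[CH:7]/[CH:1]=[CH:4]\[O:6][C:9](=O)C1CC1>>C[N:8](/[CH:7]=[CH:1]\[CH:4]=[O:6])[C:9](=O)C1CC1`

`C[Si](C)(C)C[C:9](=O)[O:6]/[CH:4]=[CH:1]\[CH:7]=[N:8]\C>>C[Si](C)(C)C[C:9](=O)[N:8](C)/[CH:7]=[CH:1]\[CH:4]=[O:6]`

The two reactions drawn here belong to one class: read from left to right, each is a 1,5-shift of an acyl group from oxygen to nitrogen.

What stays the same in both reactions is the chain running from N8 through C7 and C1 to C4 and on to O6, with the acyl carbon C9 attached to O6. Each reactant is an imine at one end and an enol ester at the other: N8 carries a methyl group and a double bond to C7, C1 is double-bonded to C4, and O6 on C4 is the single-bonded oxygen of the ester, whose carbonyl carbon is C9. In both reactions one bond forms and one breaks: N8-C9 forms and O6-C9 breaks. In the same step, C7-C1 rises to a double bond and C4-O6 rises to a double bond, while N8-C7 drops to a single bond and C1-C4 drops to a single bond. The one group that is changed sits on C9, an atom that gains one bond and loses another. In the cyclopropyl member a three-membered carbon ring is joined directly to C9; in the (trimethylsilyl)methyl member C9 carries a methylene carbon bearing the trimethylsilyl group. Each product is an amide that is also an aldehyde: N8 holds the methyl group, the acyl group and C7, and O6 is the carbonyl oxygen on C4.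

Either member's barrier starts from the reactant at its lowest located minimum; the barriers are told at B3LYP-D3(BJ)/def2-SVP, in the gas phase, all of them; a gap is called only where it is larger than 1.0 kcal/mol; both kinds of energy are asked on one set of geometries, optimised at B3LYP-D3(BJ)/def2-SVP, with the harmonic frequencies from there; a free energy here means 298.15 K and an ideal gas at 1 atm for every molecule.

In electronic energy one finds a barrier of 12.3 kcal/mol for the cyclopropyl member and of 13.7 kcal/mol for the (trimethylsilyl)methyl member: the cyclopropyl member has the lower one, by 1.4 kcal/mol.

In free energy, the cyclopropyl member has a barrier of 14.1 kcal/mol and the (trimethylsilyl)methyl member one of 15.9 kcal/mol: the two lie 1.8 kcal/mol apart, and the cyclopropyl member has the lower barrier.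

The cyclopropyl member's barrier moves by +1.8 kcal/mol from electronic energy to free energy, the (trimethylsilyl)methyl member's by +2.2 kcal/mol: the gap (the (trimethylsilyl)methyl member's barrier less the cyclopropyl member's) goes from +1.4 kcal/mol to +1.8 kcal/mol and so moves by 0.4 kcal/mol.

With 171 pairs of 150 reactions of this class counted, the same change of the kind of energy moves a barrier by 2.2 kcal/mol in the median and a pair's gap by 0.4 kcal/mol, sizes without sign; eight of ten gaps move by 1.0 kcal/mol or less; among the 104 pairs with a called gap in electronic energy the order is the same in free energy for 93, the other way round for none and too close to call for 11; this pair is among those counted.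

If a further pair of this class is in question, carry the gap over from electronic energy to free energy unchanged and allow 1.0 kcal/mol, which covers eight cases of ten; a barrier by itself moves by 2.2 kcal/mol in the median, at least twice as far as a gap (0.4 kcal/mol); what is counted is how the change of the kind of energy carries through a pair, not the error of the harmonic treatment.

Worked on this pair: a move of 0.4 kcal/mol, within the 1.0 kcal/mol that eight of ten keep; and the order stands: the lower barrier is the cyclopropyl member's in electronic energy and in free energy.

How often such an estimate holds was counted on some computed cases of the class; for further cases it may hold less often.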